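Take the step as drawn, `Fc1cc(F)cc([N+:8](=[CH2:9])[CH-:7]/[CH:10]=[CH:2]\[CH3:1])c1>>Fc1cc(F)cc([N:8]([CH3:9])/[CH:7]=[CH:10]\[CH:2]=[CH2:1])c1`, and look at what sits on the reacting atoms. What does C1 carry? Three hydrogens, one of them H1, and C2, so it is a methyl carbon. And C9? Two hydrogens and N8, to which it is double-bonded. N8 has a positive formal charge and also bears C7 and an aryl ring with two fluorine atoms. C7 has the negative formal charge, one hydrogen, and a bond to C10. C10 is double-bonded to C2, and C2 holds the methyl carbon C1. The chain therefore runs C1, C2, C10, C7, N8, C9, with H1 on one end and the methylene carbon on the other. As drawn, from left to right, this step is a [1,6] shift of hydrogen from a methyl group, cis to the dipole on the far carbon of the vinyl group, to the methylene end of a vinyl azomethine ylide, giving an N-methyl-1-aminodiene.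

Which bonds must change? H1-C1 breaks and H1-C9 forms. In the drawing, C1-C2 rises to a double bond and C10-C7 rises to a double bond, while C2-C10 drops to a single bond and N8-C9 drops to a single bond. What becomes of the formal charges? They are gone: N8 and C7 are both neutral on the right. Which atom takes up H1? C9, and on the right it is a methyl carbon on N8. And C1? On the right it is the methylene end of the diene, joined by its double bond to C2.

Now for the calculation. Here the level is B3LYP-D3(BJ)/def2-SVP in the gas phase, energies are told in electronic energy and a barrier is measured from the minimum at the reactant end of the path, save where something else is named. The bond orders are of Wiberg's kind, in the IAO basis.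

Where on the path does the transition state lie? The transition state comes at 31% of the stretch of the path in which the bonds change. How high is it? The calculation finds a barrier of 2.2 kcal/mol above the minimum at the reactant end of the path, in electronic energy at B3LYP-D3(BJ)/def2-SVP in the gas phase. Beside it stands a barrier of 4.6 kcal/mol above the minimum at the reactant end of the path, in electronic energy at ωB97M-V/def2-TZVP//B3LYP-D3(BJ)/def2-SVP in the gas phase. How far have the two bonds at H1 changed there? The two forming and breaking bonds have made 27% of their change in bond order at the transition state, on average: by that measure (under 40% early, over 60% late) it is early; where it lies on the way, in per cent of the stretch, is another measure. The path has a single stage.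

Now look at H1-C9 and H1-C1 again: the point at 52% of the stretch of the path in which the bonds change has an electronic energy at B3LYP-D3(BJ)/def2-SVP in the gas phase of 6.5 kcal/mol below the minimum at the reactant end of the path, with 1.24 Å for H1-C9 (bond order 0.69), 1.55 Å for H1-C1 (0.24). Then, for the same two bonds, the point at 94% of that stretch has an energy of -22.3 kcal/mol, with 1.10 Å for H1-C9 (bond order 0.90), 1.98 Å for H1-C1 (0.05).

The point at 94% of that stretch is not the path's end: its energy stands 5.6 kcal/mol above the minimum at the product end of the path. The step has a reaction energy of -27.9 kcal/mol between the minima at the two ends of the path, in electronic energy at B3LYP-D3(BJ)/def2-SVP in the gas phase.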